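`COC(OC)[N+:9]([B-:3](Cl)(Cl)[CH2:4][CH:6]=[CH2:1])=[CH2:2]`

C1-C2 has to be made and C4-B3 has to be broken in `COC(OC)[N+:9]([B-:3](Cl)(Cl)[CH2:4][CH:6]=[CH2:1])=[CH2:2]>>COC(OC)[N:9]([B:3](Cl)Cl)[CH2:2][CH2:1][CH:6]=[CH2:4]`. The step drawn here, read from left to right, is a transfer of the allyl group from boron to the imine carbon within the adduct of an allylborane with an imine, over a ring of six, giving an aminoborane. The reactant `[CH2:1]=[CH:6][CH2:4][B-:3](Cl)(Cl)[N+:9](=[CH2:2])C(OC)OC` carries a formal positive charge on N9 and a formal negative charge on B3, and these two atoms are bonded to each other. B3 also bears two chlorine atoms and the allyl chain, attached through its methylene carbon C4. In that chain C4 is joined to C6, and C6 is double-bonded to the terminal methylene carbon C1. N9 is double-bonded to the methylene carbon C2 and also bears a carbon that carries two methoxy groups and one hydrogen. As C1 and C2 join, C6-C4 rises to a double bond, while C1-C6 and N9-C2 each drop to a single bond. In the product `[CH2:4]=[CH:6][CH2:1][CH2:2][N:9]([B:3](Cl)Cl)C(OC)OC`, N9 carries a four-carbon chain through C2, with C4 as its terminal methylene carbon. B3 now has three bonds, to the two chlorine atoms and to N9, and neither B3 nor N9 bears a formal charge. Gas phase, electronic energies, barriers from the reactant at its lowest located minimum; the geometries come from B3LYP-D3(BJ)/def2-SVP. The barrier of this step: 3.1 kcal/mol at B3LYP-D3(BJ)/def2-SVP; 5.9 kcal/mol at ωB97M-V/def2-TZVP; the move, +2.8 kcal/mol. The moves of 192 steps computed alike in its class have the median +3.8 kcal/mol; the middle eight tenths reach from +2.8 kcal/mol to +4.7 kcal/mol: this step lies at the lower edge of that span. What carries over to a next step computed alike is the barrier at B3LYP-D3(BJ)/def2-SVP plus the class's median, with an allowance of 1.0 kcal/mol, as an estimate of the barrier at ωB97M-V/def2-TZVP: for eight of ten or more of the counted steps the allowance was enough. Before anything is added, this step's two barriers stand 2.8 kcal/mol apart; with the median added the sum reads 6.9 kcal/mol and misses by 1.0 kcal/mol: within the allowance. The 192 steps counted include this step.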